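Question: which bonds change between the labelled atoms when this ylide closes its ring, and how high is the barrier of the step?

Answer: on the left of `c1cncc([N+:8]([CH-:2][CH:6]=[CH2:7])=[CH2:3])c1>>c1cncc([N:8]2[CH:2]=[CH:6][CH2:7][CH2:3]2)c1`, N8 carries three groups: a pyridine ring, the methylene carbon C3 and the carbon C2, which bears a vinyl group made up of C6 and C7. As drawn, from left to right, this step is a 1,5-electrocyclisation of a C-vinyl azomethine ylide. The pyridine ring is joined to N8 through a ring carbon that lies one carbon away from the ring nitrogen. In the reactant, N8 has a formal positive charge and a double bond to C3, while C2 has a formal negative charge and one hydrogen. C3 and C7 stand at the two ends of the open chain through N8, each with two hydrogens, and C6 has one hydrogen. C3-C7 forms between these two ends. N8-C3 drops to a single bond, C6-C7 drops to a single bond, and C2-C6 rises to a double bond. The product has no formal charges and holds the five chain atoms in a five-membered ring.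

As its zero a barrier has the reactant at its lowest located minimum; a solvent model enters by single points alone, on the geometries optimised in the gas phase; every barrier here is an electronic energy at B3LYP-D3(BJ)/def2-SVP. In a conductor-like polarizable continuum model of acetonitrile this step's barrier is 8.5 kcal/mol; in the SMD (solvation model based on density) continuum model of acetonitrile it is 8.0 kcal/mol: the change of model shifts the barrier by -0.5 kcal/mol. Looking at all 169 counted steps of this class, this change of model moves the barrier by -0.5 kcal/mol in the median; -0.6 kcal/mol to -0.3 kcal/mol covers eight of ten steps; this step belongs to those counted and lies within that span. With a further step of the class in view, the barrier in the SMD model of acetonitrile is estimated as the one in the conductor-like model of acetonitrile less 0.5 kcal/mol; that estimate has a margin of 0.2 kcal/mol, the farthest that the span runs from its median; such a margin leaves each model's own error aside. Put to this step, the rule gives 8.5 kcal/mol less 0.5 kcal/mol, or 8.0 kcal/mol: to the tenth the barrier computed in the SMD model of acetonitrile; the barrier in the conductor-like model of acetonitrile, left as it is, lies 0.5 kcal/mol from the value computed in the SMD model of acetonitrile.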